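The forecaster could see the two structures and which bonds change, but it could see no number from the calculation. Partner A is `[CH2:6]=[S+:9][O-:7]`, which bears C6, O7 and S9, and partner B is `[CH2:3]=[CH:2]OC`, which bears C2 and C3. The methoxy group sits on C2. C6-C3 and O7-C2 form, while C6-S9 and C3-C2 each drop to a single bond. The product ring holds C2, O7, S9, C6 and C3, five atoms in all.

The forecaster reasoned that the methoxy group would push electron density onto C3. It expected C3 to be the nucleophilic end of the alkene and C6 the electrophilic end of partner A. The forecaster concluded that C6-C3 would be the shorter contact at the transition state. It reasoned that positive charge would gather on C2 as that bond grew, and that O7 would close in from a greater distance. The forecaster judged the alkene activated, so the barrier should sit below that of an unactivated alkene. The forecaster reasoned that both new bonds would still be long at the transition state, and it concluded that the transition state would be central.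

Now to the computed structure, which is what a synthetic chemist wants to look at. The calculation locates a saddle point with a single imaginary frequency of 345i cm-1, and the path has a single stage. How close are the reacting atoms at the top? The saddle point shows C6-C3 at 2.11 Å at the transition state, against C6-C3 at 1.54 Å at the product end of the path. The blind forecast of 2.12 Å for C6-C3 at the transition state was 0.01 Å too long, which counts as a hit. The ring closure at oxygen is the other contact to check: the structure has O7-C2 at 2.61 Å, against O7-C2 at 1.42 Å at the product end of the path. The blind forecast of 2.60 Å for O7-C2 at the transition state was 0.01 Å too short, which counts as a hit.

Bond orders come in here, and the bond orders are of Wiberg's kind, in the IAO basis and the charges are IAO charges, at B3LYP-D3(BJ)/def2-SVP. The two forming bonds show a C6-C3 bond order of 0.44 at the transition state and an O7-C2 bond order of 0.17. The three bonds inside the partners show a C6-S9 bond order of 1.33, a C3-C2 bond order of 1.48 and an S9-O7 bond order of 1.13. C6-C3 has made 42% of its change in bond order, and O7-C2 has made 17% of its change in bond order. On average the two forming bonds stand at 30% of their change in bond order, with a synchronicity of 0.58 at the transition state. The blind forecast that the transition state would be central does not hold: this is an early transition state.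

Energies come next. What follows is enthalpy at ωB97M-V/def2-TZVP on geometries from B3LYP-D3(BJ)/def2-SVP in the gas phase wherever nothing else is named, with each barrier counted from the separated molecules. For the orbitals of the separate molecules, the gap from the HOMO of partner B to the LUMO of partner A at B3LYP-D3(BJ)/def2-SVP, 3.8 eV, is smaller than the gap from the HOMO of partner A to the LUMO of partner B at B3LYP-D3(BJ)/def2-SVP, 7.9 eV. At the saddle point, partner B has given up 0.22 e of charge at the transition state. Bending each molecule into its saddle-point shape has a price, and the electronic distortion energy of partner B at B3LYP-D3(BJ)/def2-SVP in the gas phase, 8.8 kcal/mol, is smaller than that of partner A, 13.0 kcal/mol. Against that price stands an electronic interaction energy of -18.7 kcal/mol between the two distorted partners at the transition state at B3LYP-D3(BJ)/def2-SVP in the gas phase. For the step as a whole, the calculation has a reaction energy of -37.2 kcal/mol in enthalpy between the separate, relaxed molecules of the two sides at ωB97M-V/def2-TZVP//B3LYP-D3(BJ)/def2-SVP in the gas phase.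

How high is the climb? The bare electronic figure is a 3.2 kcal/mol barrier in electronic energy above the separated molecules at B3LYP-D3(BJ)/def2-SVP in the gas phase. Next comes a 15.3 kcal/mol barrier in enthalpy above the separated molecules at ωB97M-V/def2-TZVP//B3LYP-D3(BJ)/def2-SVP in the gas phase. The blind forecast of 16.0 kcal/mol for the barrier in enthalpy above the separated molecules at ωB97M-V/def2-TZVP//B3LYP-D3(BJ)/def2-SVP in the gas phase was 0.7 kcal/mol too high, which counts as a hit.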